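Bonds first, and I take the step as drawn: `Cc1ccc2nc(Sc3ccccc3)c([CH:1]=[O:7])cc2c1.[IrH+:5]<-1<-2<-3<-4<-5([O:4]CC[NH:3]5C)<-[c]5(C)[c]1([c-]4([c]3([c]52C)C)C)C>>Cc1ccc2nc(Sc3ccccc3)c([CH2:1][OH:7])cc2c1.[Ir+:5]1<-2<-3<-4<-5(<-[c]6([c]2(C)[c]5([c]4(C)[c-]63C)C)C)[O:4]CC[N:3]1C`. By the drawing, C1-H5 and O7-H3 form, and Ir5-H5 and N3-H3 break. The drawing shows a transfer of two hydrogens, one from iridium and one from nitrogen, to a carbonyl group. I keep the labels in view as I go. The origin of energies and coordinates is OrbMol v2, which is a neural network potential. I read the metal next. At the start Ir5 bears pentamethylcyclopentadienyl and an amino alkoxide. N3 carries a methyl group and H3, and a carbon chain ties it to O4. Both N3 and O4 sit on Ir5, closing a ring. H5 sits on Ir5 itself. The partner is an aldehyde: C1 bears O7 and hangs on a quinoline. Beside C1, a sulfur links that quinoline to a phenyl ring, and a methyl group sits on its benzo ring. The end form is an alcohol on the same quinoline, and the iridium keeps its ring ligand, N3 and O4. The whole is neutral, as the charges drawn on the metal and on its ring cancel. At the start and at the end the two drawn molecules make up a single complex.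

Now my questions. Where is the hydride at the top, on carbon or on the metal? Does the proton travel with it? Which way does the aromatic ring on C1 lie? What does the climb cost, and where does the step end?

I follow the shape first. At the outset Ir5-H5 is 1.59 Å, at the top 1.92 Å. At the outset N3-H3 is 1.02 Å, at the top 1.08 Å. O7-C1 is 1.21 Å at the outset, 1.31 Å at the top and 1.41 Å at the finish. Ir5-N3 is 2.16 Å at the outset, 2.13 Å at the top and 1.96 Å at the finish. Ir5-O4 is 2.07 Å at the outset, 2.01 Å at the top and 1.97 Å at the finish. At the transition state the hydride lies nearer to carbon than to the metal but still bridges both, and the proton is on the move. The angle Ir5-H5-C1 is 149° at the top. In the arrangement computed, the aromatic ring on C1 points away from the ring ligand of Ir5. No length is given for O7-H3 at the saddle point, where the method is less sure. C1-H5 runs from 1.25 Å at the top to 1.09 Å at the finish. At the finish O7-H3 reads 0.98 Å.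

Now the energies. OrbMol v2 was fitted to ωB97M-V/def2-TZVPD; a small network taught at that level on similar steps corrected the electronic energies. Electronic energies hold no zero-point energy, and a hydrogen moves in this step. Numbers mean gas-phase electronic energy, measured from the starting form. I write down a climb of 14.9 kcal/mol to the saddle point. The barrier is counted from a single conformer and arrangement of the partners, and a lower one may exist. I also note a return barrier of 18.1 kcal/mol. The end lies 3.2 kcal/mol below the start. Only this step of the cycle was calculated.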